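What does this step do to its two molecules, bond by bond: `COC(=O)[c:5]1c(=O)o[cH:8][cH:2][cH:6]1.C[Se][CH:3]=[CH2:1]>>COC(=O)[C@@:5]12C(=O)O[C@@H:8]([CH:2]=[CH:6]1)[C@H:3]([Se]C)[CH2:1]2`?

Let us read it from the drawing. In `COC(=O)[c:5]1c(=O)o[cH:8][cH:2][cH:6]1`, C5 carries the methyl ester group and stands beside the lactone carbonyl carbon, while C8 is bonded to the ring oxygen and bears one hydrogen. This molecule is a pyrone, a six-membered ring that holds one oxygen atom. Its partner, `C[Se][CH:3]=[CH2:1]`, is methyl vinyl selenide: C3 carries the methylselanyl group and one hydrogen, and C1 is a methylene end.

The step drawn here, read from left to right, is a Diels-Alder reaction of a 2-pyrone with an alkene.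

The product side holds one molecule, `COC(=O)[C@@:5]12C(=O)O[C@@H:8]([CH:2]=[CH:6]1)[C@H:3]([Se]C)[CH2:1]2`, with every atom of both partners. Two bonds are new: C5-C1 forms between the ester-bearing ring carbon and the methylene end, and C8-C3 forms between the oxygen-bearing ring carbon and the selenium-bearing carbon. Written with localised double bonds, the pyrone has them at C5-C6 and C2-C8, and each of these drops to a single bond. C1-C3 also drops to a single bond. C6-C2, single in that drawing, rises to a double bond.

C5 now has four carbon neighbours: the ester carbon, the lactone carbonyl carbon, C6 and C1. C8 holds the ring oxygen, C2, C3 and its hydrogen. C3 holds selenium, C1, C8 and a hydrogen, and C1 is a methylene group between C3 and C5. Three bridges now join C5 and C8: the lactone unit, the C6 and C2 pair, and the C1 and C3 pair. The product is drawn with defined configuration at C5, C8 and C3.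

Only the level of the energy changes: the geometries are those of B3LYP-D3(BJ)/def2-SVP; a reaction energy is the difference between the separate, relaxed molecules of the two sides; the comparison is of electronic energies in the gas phase. At M06-2X/def2-TZVP this step's reaction energy is -27.0 kcal/mol; at ωB97M-V/def2-TZVP it is -31.4 kcal/mol; that is a shift of -4.4 kcal/mol. Over 317 counted steps of this class, shifts run from -4.7 kcal/mol to -3.5 kcal/mol in eight cases of ten, with a median of -4.1 kcal/mol; this step is among those counted and lies inside that span. Given a further step of the class, take 4.1 kcal/mol off its reaction energy at M06-2X/def2-TZVP to estimate the one at ωB97M-V/def2-TZVP, usually to within 0.6 kcal/mol, that span's farthest reach from its median; the margin is on the shift between the two levels alone, not on how accurate either level is. On this step: -27.0 kcal/mol less 4.1 kcal/mol gives -31.1 kcal/mol, against -31.4 kcal/mol at ωB97M-V/def2-TZVP; 0.3 kcal/mol apart, inside the margin.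

How often such an estimate holds was counted on some computed cases of the class; for further cases it may hold less often.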